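In `COC(=O)[CH:7]=[N+:3]=[N-:5]`, C7 carries one hydrogen and the methyl ester group, and the diazo nitrogens N3 and N5 run off it in a line. In `c1coc([C:9]#[N:4])n1`, the cyano carbon C9 sits directly on the oxazole ring, at the ring carbon between oxygen and nitrogen, and N4 is the cyano nitrogen. The reaction as drawn is `COC(=O)[CH:7]=[N+:3]=[N-:5].c1coc([C:9]#[N:4])n1>>COC(=O)[C@@H:7]1[N:3]=[N:5][N:4]=[C:9]1c1ncco1`. As drawn, from left to right, this step is a 1,3-dipolar cycloaddition of a diazo compound to a nitrile.

Two bonds form, C7-C9 and N5-N4, while C7-N3 drops to a single bond and C9-N4 drops from a triple to a double bond. The new ring holds C7, N3, N5, N4 and C9, with the ester group still on C7 and the oxazole still on C9. A bench chemist wants one number for the climb to this ring, and several questions stand behind that number. From where is it counted? What happens to it when the method changes and the structures stay put? What do the surroundings do to it? And where does the step end?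

What follows is electronic energy at ωB97M-V/def2-TZVP on geometries from B3LYP-D3(BJ)/def2-SVP in the gas phase wherever nothing else is named, with each barrier counted from the separated molecules. The climb to the saddle point comes out as a barrier in electronic energy above the separated molecules at ωB97M-V/def2-TZVP//B3LYP-D3(BJ)/def2-SVP in the gas phase that comes to 20.9 kcal/mol. The two molecules can also sit together before the climb begins. From that starting point the calculation has a barrier in electronic energy above the complex of the two partners at ωB97M-V/def2-TZVP//B3LYP-D3(BJ)/def2-SVP in the gas phase that comes to 27.1 kcal/mol. The method that built the geometries gives its own gap between the two starting points. Counted from the complex of the two partners the barrier in electronic energy at B3LYP-D3(BJ)/def2-SVP in the gas phase is 8.7 kcal/mol higher than counted from the separated molecules. Keep basis-set superposition in mind: with a double-zeta basis, partners that sit close use each other's basis functions, so the complex and the saddle point both come out a few kcal/mol too low relative to the separated molecules.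

Now keep the structures and swap the method. With the saddle point and the minima on both sides kept as optimised at B3LYP-D3(BJ)/def2-SVP, the barrier in electronic energy above the separated molecules in the gas phase comes to 17.7 kcal/mol at B3LYP-D3(BJ)/def2-SVP, 16.1 kcal/mol at PBE0-D3(BJ)/def2-SVP, 18.9 kcal/mol at PBE0-D3(BJ)/def2-TZVP, 21.2 kcal/mol at ωB97X-D/6-311+G(d,p) and 20.9 kcal/mol at ωB97M-V/def2-TZVP. Each of these can be held against the method that built the geometries, one change at a time. In electronic energy in the gas phase, the change from B3LYP-D3(BJ)/def2-SVP to PBE0-D3(BJ)/def2-SVP//B3LYP-D3(BJ)/def2-SVP lowers the barrier, counted from the separated molecules, by 1.6 kcal/mol. Next, in electronic energy in the gas phase, the change from B3LYP-D3(BJ)/def2-SVP to PBE0-D3(BJ)/def2-TZVP//B3LYP-D3(BJ)/def2-SVP raises the barrier, counted from the separated molecules, by 1.2 kcal/mol. Then, in electronic energy in the gas phase, the change from B3LYP-D3(BJ)/def2-SVP to ωB97X-D/6-311+G(d,p)//B3LYP-D3(BJ)/def2-SVP raises the barrier, counted from the separated molecules, by 3.5 kcal/mol.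

The surroundings come next, with two continuum models for each of two solvents. For the polar solvent, going from the gas phase to a conductor-like polarizable continuum model of acetonitrile at B3LYP-D3(BJ)/def2-SVP, in electronic energy, moves the barrier, counted from the separated molecules, by 0.1 kcal/mol, which counts as about the same, and going from the gas phase to the SMD (solvation model based on density) continuum model of acetonitrile at B3LYP-D3(BJ)/def2-SVP, in electronic energy, moves the barrier, counted from the separated molecules, by 0.9 kcal/mol, which counts as about the same. For the other solvent, going from the gas phase to a conductor-like polarizable continuum model of toluene at B3LYP-D3(BJ)/def2-SVP, in electronic energy, moves the barrier, counted from the separated molecules, by 0.0 kcal/mol, which counts as about the same, and going from the gas phase to the SMD (solvation model based on density) continuum model of toluene at B3LYP-D3(BJ)/def2-SVP, in electronic energy, moves the barrier, counted from the separated molecules, by 0.2 kcal/mol, which counts as about the same.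

Where does the path lead once the ring has closed? The step has a -0.4 kcal/mol reaction energy in electronic energy between the minima at the two ends of the path at B3LYP-D3(BJ)/def2-SVP in the gas phase. It also has a -6.1 kcal/mol reaction energy in electronic energy between the minima at the two ends of the path at ωB97M-V/def2-TZVP//B3LYP-D3(BJ)/def2-SVP in the gas phase.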